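`CC[N+:5](=[CH2:7])[O-:8].C[C:6]#[CH:3]>>CC[N:5]1[CH2:7][C:6](C)=[CH:3][O:8]1`

`C=CC[N+:5](=[CH2:7])[O-:8].C[C:6]#[CH:3]>>C=CC[N:5]1[CH2:7][C:6](C)=[CH:3][O:8]1`

Read from left to right, both reactions drawn here are of one class: each is a 1,3-dipolar cycloaddition of a nitrone to an alkyne.

The single change between the two structures is the group on N5: the ethyl member carries an ethyl group there, the allyl member an allyl group. In each member the nitrone is a chain of three atoms: the methylene carbon C7, double-bonded to N5, which bears a formal positive charge, and O8, which bears a formal negative charge. The partner in both is propyne, with a methyl group on C6 and a hydrogen on the terminal carbon C3. In both reactions C7-C6 and O8-C3 form, C7-N5 drops to a single bond and C6-C3 drops to a double bond. N5 forms no new bond, while its neighbours C7 and O8 each gain one, so the changed group stands on an atom next to those that gain bonds. The carbon-carbon double bond of the allyl group stays as drawn. Each product is a neutral five-membered ring of N5, C7, C6, C3 and O8, with the methyl group on C6.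

A barrier means, for both members, the height above the separated molecules; two barriers that lie 1.0 kcal/mol or less apart count as too close to call; the barriers are given in electronic energy, in the gas phase; each structure is the one optimised at B3LYP-D3(BJ)/def2-SVP, whatever the level of its energy.

At B3LYP/def2-SVP the calculation gives 17.8 kcal/mol for the ethyl member and 16.4 kcal/mol for the allyl member: the allyl member has the lower barrier, by 1.4 kcal/mol.

For the ethyl member the barrier at B3LYP-D3(BJ)/def2-SVP is 12.0 kcal/mol, for the allyl member it is 10.3 kcal/mol: the two lie 1.7 kcal/mol apart, and the allyl member has the lower barrier.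

From B3LYP/def2-SVP to B3LYP-D3(BJ)/def2-SVP the ethyl member's barrier moves by -5.8 kcal/mol and the allyl member's by -6.1 kcal/mol; the gap, the allyl member's barrier less the ethyl member's, goes from -1.4 kcal/mol to -1.7 kcal/mol: a move of 0.3 kcal/mol.

With 266 pairs of 274 reactions of this class counted, a gap moves by 0.6 kcal/mol in the median where a barrier moves by 7.4 kcal/mol (sizes alone), and by 1.1 kcal/mol or less in eight pairs of ten; among the 181 pairs with a called gap at B3LYP/def2-SVP the order is the same at B3LYP-D3(BJ)/def2-SVP for 157, the other way round for 2 and too close to call for 22; this pair is among those counted.

With a further pair of the class in view, the gap at B3LYP/def2-SVP stands for the gap at B3LYP-D3(BJ)/def2-SVP, give or take 1.1 kcal/mol in eight cases of ten; the barriers themselves move at least twice as far: 7.4 kcal/mol in the median against 0.6 kcal/mol; these numbers leave aside how near either level comes to the truth.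

Worked on this pair: a move of 0.3 kcal/mol, within the allowance of 1.1 kcal/mol; the order of the two holds, with the allyl member the lower at B3LYP/def2-SVP as at B3LYP-D3(BJ)/def2-SVP.

How often such an estimate holds was counted on some computed cases of the class; for further cases it may hold less often.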